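Bonds to make and break in `[CH:6]#[CH:7].COc1cccc([S:9][OH:1])c1>>COc1cccc([S@@:9]([CH:7]=[CH2:6])=[O:1])c1`: C6-H1 forms, C7-S9 forms, O1-H1 breaks. The step drawn here, read from left to right, is a syn addition of a sulfenic acid to an alkyne over five centres, giving the vinyl sulfoxide. The alkyne is acetylene: C6 and C7 are joined by a triple bond, and each carries one hydrogen of its own and no other substituent. The other molecule is an aryl sulfenic acid. Its sulfur, S9, has two neighbours, a carbon of a benzene ring and O1, and O1 carries H1. A methoxy group stands on the ring, meta to S9. In the product C6-C7 is a double bond, C6 bears two hydrogens, and C7 bears one hydrogen and S9. S9 now has three neighbours, the ring carbon, C7 and O1, and its bond to O1 is drawn double. The sulfur is a stereocentre in the product, with the configuration as drawn. The geometries come from B3LYP-D3(BJ)/def2-SVP; the barriers, electronic energies in the gas phase, count from the separated molecules. Between B3LYP-D3(BJ)/def2-SVP and ωB97M-V/def2-TZVP this step's barrier moves by +5.5 kcal/mol: from 7.4 kcal/mol to 12.9 kcal/mol. In its class the 338 steps computed alike have a median move of +6.1 kcal/mol; eight of ten of those steps lie between +5.4 kcal/mol and +6.8 kcal/mol: this step lies inside that span. For a next step of this class computed alike, add the class's median to its barrier at B3LYP-D3(BJ)/def2-SVP and allow 0.7 kcal/mol either way for the barrier at ωB97M-V/def2-TZVP: among the steps counted the allowance covered eight of ten or more. Left as it stands, this step's 7.4 kcal/mol at B3LYP-D3(BJ)/def2-SVP lies 5.5 kcal/mol from its barrier at ωB97M-V/def2-TZVP; once the median is added the distance is 0.6 kcal/mol (the sum: 13.5 kcal/mol): within the allowance. The 338 steps counted include this step.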